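`[H]/N=[CH:6]\[C:9](=[O:2])[CH2:4]C`

The bonds C4-C6, C4-C9 and C9-C6 are the ones at stake in the reaction `[H]/N=[CH:6]\[C:9](=[O:2])[CH2:4]C>>[O+:2]#[C-:9].[H]/N=[CH:6]\[CH2:4]C`. In this step, as in every member of its class, a carbon-carbon bond forms, two carbon-carbon bonds break and a carbon-oxygen double bond becomes a triple bond; the members are steps that start from one molecule, all from two public data sets and recomputed here. Of a structure only the changing bonds, and which of them have an atom in common, decide on membership; 10 non-hydrogen atoms is the largest member's size. The reactant `[H]/N=[CH:6]\[C:9](=[O:2])[CH2:4]C` is an open chain of six non-hydrogen atoms, a ketone with an imine on one side of its carbonyl carbon and an ethyl group on the other. C9 is that carbonyl carbon: it carries O2 by a double bond and has two carbon neighbours, C6 and C4. C6 is the imine carbon; it bears one hydrogen and a double bond to a nitrogen that carries a hydrogen of its own. C4 is the methylene carbon of the ethyl group and bears two hydrogens and a methyl group. The step removes C9 and O2 from the middle of the chain: C9 gives up both of its carbon neighbours, and those two neighbours become bonded to each other. At the saddle point C4, C6 and C9 form a three-membered ring, and O2 lies outside it. There are two products. `[C-:9]#[O+:2]` is carbon monoxide, with C9 and O2 as its only atoms, drawn with a triple bond, a formal negative charge on C9 and a formal positive charge on O2. `[H]/N=[CH:6]\[CH2:4]C` is an imine in which the new bond C4-C6 joins C6 directly to the methylene carbon. Measured from the minimum at the reactant end of the path, the two barriers share one level, B3LYP-D3(BJ)/def2-SVP, which also gave geometries and harmonic frequencies; the gas counts as ideal, 1 atm, 298.15 K; in this class one molecule passes through the saddle point. From electronic to Gibbs free energy a barrier adds three changes: zero-point energy, thermal enthalpy, and entropy times minus the temperature. In electronic energy the barrier is 76.7 kcal/mol, in free energy 73.6 kcal/mol: this step's correction comes to -3.1 kcal/mol. One molecule keeps its translation and nearly all its rotation: the entropy term alone comes to -0.2 kcal/mol. Four in five of 36 counted steps of the class show a correction from -4.4 kcal/mol to -2.2 kcal/mol, median -3.1 kcal/mol; this step's correction lies inside that range. On a further step of the class take 3.1 kcal/mol off the electronic barrier and keep a margin of 1.3 kcal/mol: that held in at least four of five counted steps. For this step the median correction gives 73.6 kcal/mol, the computed barrier 73.6 kcal/mol: a gap of 0.0 kcal/mol, inside the margin.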